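We have the step on the board: `n1(C)c(=O)c(nc(c1)-c1c[nH]c2[n:2]cc(F)cc12)NC[C@H]1OCCC1.C=C[CH2:5][Br:6]>>c1(cn(c(c(n1)NC[C@@H]1CCCO1)=O)C)-c1c[nH]c2c1cc(c[n+:2]2[CH2:5]C=C)F.[Br-:6]`. Let us read the neighbours of the reacting atoms. C5 is a methylene carbon, bonded to Br6 and to the carbon-carbon double bond of the allyl bromide. N2 is the ring nitrogen of the six-membered ring in the substrate. It is bonded to a ring carbon that carries hydrogen and to the fusion carbon, which also bears the hydrogen-carrying nitrogen of the five-membered ring. One ring carbon lies between N2 and the carbon carrying fluorine. Between the two sides, N2-C5 forms and C5-Br6 breaks, and the product side shows a positive formal charge on N2 beside a bromide ion.

The drawing shows a substitution of halide by the ring nitrogen of a pyridine-type heteroarene.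

How high is the saddle point of this step? And is there one answer to that, or several, depending on what we count and from where?

We fix the convention here: gas-phase electronic energy is meant, measured from the isolated molecules, where nothing else is named. The neural network potential OrbMol v2 supplied energies and structures.

On that footing, the calculation assigns the step a barrier of 26.7 kcal/mol, in electronic energy, above the separated molecules. What happens when we change the kind of energy? The treatment of low modes after Grimme gives each vibration an entropy between that of a harmonic oscillator and that of a free rotor, closer to the rotor the softer the vibration, while zero-point energy and enthalpy stay harmonic. The barrier counted from the isolated molecules rises by 14.0 kcal/mol once free energy (low modes after Grimme, 1 atm and 298 K) replaces electronic energy. Computed this way, this step carries a barrier of 40.7 kcal/mol, in free energy, above the separated molecules. The path started from a single initial conformer.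

Now the zero of the count: what does the same saddle point read when we move it? Back in electronic energy, the calculation shows a barrier of 29.9 kcal/mol, in electronic energy, above the two partners' complex. Counting from the complex of the two partners instead of the separated molecules puts 3.2 kcal/mol on the electronic barrier. In free energy, the saddle point carries a barrier of 32.3 kcal/mol, in free energy, above the partners' complex. The potential stands in for ωB97M-V in def2-TZVPD.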